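The groups at the reacting atoms stand in the reaction as drawn, `COc1cccc([C@@:9]2(C)[CH2:5][N:1](C)[C:6]2=O)c1>>COc1cccc([C:9](C)=[CH2:5])c1.C[N:1]=[C:6]=O`: C9 carries a methyl group and a methoxyphenyl ring, N1 carries a methyl group, C6 carries the carbonyl oxygen, and C5 carries two hydrogens.

The step drawn here, read from left to right, is a [2+2] cycloreversion of a beta-lactam to an alkene and an isocyanate.

What is the reactant? It is one molecule, `COc1cccc([C@@:9]2(C)[CH2:5][N:1](C)[C:6]2=O)c1`, with a four-membered ring that runs from C9 to C5, on to N1, on to C6 and back to C9. The ring holds three carbons and one nitrogen, and N1 and C6 form its amide linkage. C9 is a quaternary stereocentre, bonded to four carbons and to no hydrogen. On the benzene ring, the methoxy group stands meta to the carbon that is bonded to C9.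

Which bonds change? C9-C6 breaks and C5-N1 breaks, two sides of the ring that share no atom. The ring opens into two molecules.

What is new in those two molecules? C9-C5 rises to a double bond, which gives the alkene `[CH2:5]=[C:9](C)c1cccc(OC)c1`, with C5 as its methylene end and C9 as a carbon with three neighbours. N1-C6 rises to a double bond, which gives the isocyanate `C[N:1]=[C:6]=O`: C6 now bears two double bonds, one to N1 and one to the oxygen.

Geometries from B3LYP-D3(BJ)/def2-SVP; on them electronic energies in the gas phase, barriers from the reactant at its lowest located minimum.

This step's barrier reads 59.5 kcal/mol at B3LYP/def2-SVP and 59.3 kcal/mol at B3LYP-D3(BJ)/def2-SVP, a move by -0.2 kcal/mol.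

Computed alike, 46 steps of its class show a median move of 0.0 kcal/mol; eight of ten are found in the span from -0.4 kcal/mol to +0.3 kcal/mol: this step lies inside that span.

The class's median move is small, 0.0 kcal/mol, so it is the allowance that counts; on a next step computed alike the B3LYP/def2-SVP barrier and the class's median together estimate the barrier that B3LYP-D3(BJ)/def2-SVP would give, allowance 0.4 kcal/mol: in the class itself that held for eight of ten or more of the steps.

This step's own barriers, 59.5 kcal/mol at B3LYP/def2-SVP and 59.3 kcal/mol at B3LYP-D3(BJ)/def2-SVP, differ by 0.2 kcal/mol; the sum with the median, 59.5 kcal/mol, is 0.2 kcal/mol off, within the allowance.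

The 46 steps counted do not include this step.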